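`Clc1ccccc1[CH2:3][C:6][Cl:1]`

H3-C6 has to be made and H3-C3 has to be broken in `Clc1ccccc1[CH2:3][C:6][Cl:1]>>Clc1ccccc1/[CH:3]=[CH:6]\[Cl:1]`. As drawn, from left to right, this step is a 1,2-shift of hydrogen in a singlet carbene. The reactant, `[Cl:1][C:6][CH2:3]c1ccccc1Cl`, is a short two-carbon chain hung on a benzene ring. C6 is the carbene carbon: as drawn it has two bonds, one to Cl1 and one to C3, and it carries no hydrogen. C3 is a methylene carbon that bears H3, a second hydrogen, C6 and the ring. The ring carbon joined to C3 has a neighbour in the ring that carries a chlorine atom. This ring chlorine has no label, and neither its bond nor any bond of the ring stands among those that change. H3 is the hydrogen that changes its carbon, and it passes between two atoms that are directly bonded, C3 and C6. The second hydrogen stays on C3, and Cl1 stays on C6. The product is `[Cl:1]/[CH:6]=[CH:3]\c1ccccc1Cl`. C3-C6 rises to a double bond. C3 now bears the ring, one hydrogen and C6, while C6 bears Cl1 and the former H3. Counted as drawn, C6 has two bonds in the reactant and four in the product: one to Cl1, one to the former H3 and two to C3. Cl1 and the ring stand on the same side of the new double bond, and H3 stands on the same side as the hydrogen on C3. Reactant and product are isomers, both neutral as drawn. Gas phase, electronic energies, barriers from the reactant at its lowest located minimum; the geometries come from B3LYP-D3(BJ)/def2-SVP. 11.5 kcal/mol at B3LYP-D3(BJ)/def2-SVP, 12.1 kcal/mol at B3LYP-D3(BJ)/def2-TZVP: this step's barrier moves by +0.6 kcal/mol between the two. The 117 steps of its class computed alike show +1.0 kcal/mol in the median for that change, eight of ten between +0.3 kcal/mol and +1.8 kcal/mol: this step lies inside that span. The barrier at B3LYP-D3(BJ)/def2-SVP with the class's median added came within 0.8 kcal/mol of the barrier at B3LYP-D3(BJ)/def2-TZVP in eight of ten or more of these steps: allow for as much on a next step of the class. For this step too the sum came within the allowance: 12.5 kcal/mol, 0.4 kcal/mol from its barrier at B3LYP-D3(BJ)/def2-TZVP; with nothing added the two barriers lie 0.6 kcal/mol apart; this step is itself among the 117 steps counted.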